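Let us look at what sits on the reacting atoms as we draw them: `O=c1o[cH:4][cH:7][cH:5][cH:1]1.C1CC1[CH:3]=[CH2:6]>>O=C1O[C@@H:4]2[CH:7]=[CH:5][C@H:1]1[C@@H:3](C1CC1)[CH2:6]2`. In the pyrone `O=c1[cH:1][cH:5][cH:7][cH:4]o1`, C1 stands next to the carbonyl carbon and C4 next to the ring oxygen. On the alkene, C6 is a bare methylene end and C3 carries the group we are going to change. Here that group is a cyclopropyl ring; in the other member the alkene is `[CH2:6]=[CH:3]c1cccc(C(F)(F)F)c1`, with a 3-(trifluoromethyl)phenyl ring on the same carbon. So the change sits directly on an atom that gains a bond. We can write down what has to happen in both members. C1-C3 forms and C4-C6 forms, C3-C6 drops to a single bond, as do C1-C5 and C7-C4, and C5-C7 rises to a double bond. The lactone stays behind as a bridge between C1 and C4.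

What would one expect from the structures alone? The forecaster pictured C3 carrying partial radical or cationic character at the transition state. It reasoned that an aryl ring would spread that character over the whole ring. It thought that the ring would also bring the frontier orbitals of the alkene into better overlap with the pyrone. The forecaster expected the meta trifluoromethyl group to erode part of that help and to leave the conjugation in place. The forecaster expected a cyclopropyl group to give some of the same help through its bent bonds, though weaker help than a full aromatic ring would give. The forecaster concluded that the 3-(trifluoromethyl)phenyl member would have the lower barrier, and it guessed a size for the gap.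

Here the level is ωB97M-V/def2-TZVP//B3LYP-D3(BJ)/def2-SVP in the gas phase, energies are told in electronic energy and a barrier is measured from the separated molecules, save where something else is named. The blind forecast that the 3-(trifluoromethyl)phenyl member would have the lower barrier holds: the barrier in electronic energy above the separated molecules at ωB97M-V/def2-TZVP//B3LYP-D3(BJ)/def2-SVP in the gas phase for the cyclopropyl member, 20.4 kcal/mol, is higher than that for the 3-(trifluoromethyl)phenyl member, 17.7 kcal/mol. Now the size of the gap. The blind forecast of 2.0 kcal/mol for the gap by which the 3-(trifluoromethyl)phenyl member would lie below the other, both barriers taken in electronic energy above the separated molecules at ωB97M-V/def2-TZVP//B3LYP-D3(BJ)/def2-SVP in the gas phase, came out 0.7 kcal/mol too small, which counts as a hit. Read from one member to the other, the barrier in electronic energy above the separated molecules at ωB97M-V/def2-TZVP//B3LYP-D3(BJ)/def2-SVP in the gas phase of the 3-(trifluoromethyl)phenyl member lies 2.7 kcal/mol below that of the cyclopropyl member.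

Now we go to the two transition states and take the bonds one at a time. By bond order is meant the Wiberg bond order in the IAO basis, by charge the IAO charge, at B3LYP-D3(BJ)/def2-SVP. The transition state is early in both members. The group stands on C3. The bond we ask about is C1-C3, beside its partner C4-C6. At the transition state of the 3-(trifluoromethyl)phenyl member, C1-C3 is less advanced than C4-C6. How evenly do the two forming bonds change in each member? The synchronicity at the transition state of the cyclopropyl member, 0.83, is larger than that at the transition state of the 3-(trifluoromethyl)phenyl member, 0.71. Then come the overall progress of those bonds and the charges on the four carbons that take them. The two members are about the same in the mean share of their change in bond order that the two forming bonds have made, the charge on C1, the charge on C4, the charge on C3 and the charge on C6, all at the transition state. Where does each step end, once the two new bonds stand? The reaction energy in electronic energy between the separate, relaxed molecules of the two sides at ωB97M-V/def2-TZVP//B3LYP-D3(BJ)/def2-SVP in the gas phase for the 3-(trifluoromethyl)phenyl member, -29.2 kcal/mol, is higher than that for the cyclopropyl member, -30.7 kcal/mol. One more pair of barriers belongs on the board. The barrier in electronic energy above the separated molecules at B3LYP-D3(BJ)/def2-SVP in the gas phase for the 3-(trifluoromethyl)phenyl member, 13.2 kcal/mol, is lower than that for the cyclopropyl member, 16.4 kcal/mol.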